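`CO[CH:1]=[C:7]=O.CC(C)[C:3](C)=[C:2]=O`

What has to be made and broken among C1-C2, C7-C3, C1-C7 and C3-C2 in `CO[CH:1]=[C:7]=O.CC(C)[C:3](C)=[C:2]=O>>CO[C@H:1]1[C:7](=O)[C@@:3](C)(C(C)C)[C:2]1=O`? As drawn, from left to right, this step is a [2+2] cycloaddition of two ketenes to a cyclobutane-1,3-dione.

Start with the partners. On the left stands `CO[CH:1]=[C:7]=O`, methoxyketene. Its ketene unit runs from C1 through C7 to an oxygen: C1 is double-bonded to C7, and C7 is double-bonded to that oxygen. What else does C1 carry? One hydrogen and the methoxy group, attached through the methoxy oxygen. C7 carries nothing beyond its two double bonds. The other molecule, `C[C:3](=[C:2]=O)C(C)C`, has a ketene unit as well: C3 is double-bonded to C2, and C2 is double-bonded to its oxygen. And what sits on C3? A methyl group and an isopropyl group, with no hydrogen there.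

Now the changes. Two bonds form, and each joins one molecule to the other. C1-C2 is a new bond from the methoxy-bearing carbon of one ketene to the carbonyl carbon of the other. C7-C3 is a new bond from the remaining carbonyl carbon to the carbon with the methyl and isopropyl groups. Does any bond break outright? None does: C1-C7 drops to a single bond, and C3-C2 drops to a single bond. The double bonds to oxygen at C7 and C2 stay as drawn.

What is new in `CO[C@H:1]1[C:7](=O)[C@@:3](C)(C(C)C)[C:2]1=O`? You get a four-membered ring of carbon atoms, in the order C1, C7, C3, C2. The two ketone carbons, C7 and C2, stand across the ring from each other. C1 now bears its hydrogen and methoxy group on a ring carbon, C3 its methyl and isopropyl groups, and both are drawn as stereocentres.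

Electronic energies in the gas phase, barriers from the separated molecules; both levels on geometries from B3LYP-D3(BJ)/def2-SVP. Between B3LYP/def2-SVP and B3LYP-D3(BJ)/def2-SVP this step's barrier moves by -7.2 kcal/mol: from 19.4 kcal/mol to 12.2 kcal/mol. Of its class 99 steps are computed alike: for them that move has a median of -6.1 kcal/mol, and eight of ten lie between -8.0 kcal/mol and -4.8 kcal/mol: this step lies inside that span. A next step of this class computed alike: its barrier at B3LYP/def2-SVP plus the class's median, give or take 1.9 kcal/mol, is what to expect at B3LYP-D3(BJ)/def2-SVP: it held in eight of ten or more of these steps. On this step itself 19.4 kcal/mol with the median added gives 13.3 kcal/mol, 1.1 kcal/mol from the 12.2 kcal/mol at B3LYP-D3(BJ)/def2-SVP: within that allowance.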